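Notes to self on a matched pair of ring closures. Read the drawings before anything else. The hydrogen member is `C/[C:7](N)=[N:3]\[CH:8]=[CH:5]\C>>C[C:7]1(N)[N:3]=[CH:8][CH:5]1C`, the amino member is `C/[C:5](N)=[CH:8]/[N:3]=[C:7](\C)N>>C[C:5]1(N)[CH:8]=[N:3][C:7]1(C)N`. In both reactants the chain runs C5, C8, N3, C7, with double bonds drawn at the two outer positions. C7 carries a methyl group and an amino group in both members. C5 carries a methyl group in both, plus the group that varies: a hydrogen in one, an amino group in the other. The changed group therefore sits directly on an atom that gains a bond. In the product C7-C5 is the new bond, and the ring as drawn has four atoms. C8-N3 rises to a double bond. C7-N3 drops to a single bond, and the bond between C5 and C8 does likewise. C5 and C7 each have four single bonds in the product.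

What would one say from the structures alone? The forecaster reasoned that the amino group on C7 would leave that carbon ready to take up electron density. It mistakenly thought that a second amino group on C5 should enrich that terminus (an enamine's amino group in fact enriches the far carbon, here C8), so that the closing bond would gain a push-pull character. The forecaster argued that the charge separation along the chain should then be stabilised at both ends. It reasoned that the hydrogen member would have to close without that help. The forecaster also thought that a terminus with two substituents should close a small ring more readily. Against this it expected a loss of conjugation in the amino product and an inward turn of one group on C5, which it thought would eat into the gain. On balance the forecaster expected the amino member to have the lower barrier by a moderate margin.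

Conventions before any energy: energies are given in electronic energy at B3LYP-D3/TZVP in the gas phase, unless something else is named, and a barrier is counted from the reactant as the data set optimised it on its own. The energies are the RGD1 data set's own, at B3LYP-D3/TZVP; the set assigned each saddle point to its reaction with a trained classifier and reports no path followed from any of them at a DFT level; bond orders and charges are ours, at B3LYP-D3(BJ)/def2-SVP on the data set's geometries. Which member sits where: the blind forecast that the amino member would have the lower barrier does not hold: the barrier in electronic energy at B3LYP-D3/TZVP in the gas phase (above the reactant as the data set optimised it on its own) for the hydrogen member, 42.3 kcal/mol, is lower than that for the amino member, 55.0 kcal/mol. As for the size of the gap, the blind forecast of 3.0 kcal/mol for the gap by which the amino member would lie below the other, both barriers taken in electronic energy at B3LYP-D3/TZVP in the gas phase (above the reactant as the data set optimised it on its own), came out 15.7 kcal/mol too large. Put as one difference, the barrier in electronic energy at B3LYP-D3/TZVP in the gas phase (above the reactant as the data set optimised it on its own) of the amino member lies 12.7 kcal/mol above that of the hydrogen member.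

Now the two saddle points, side by side. In each the reacting atoms form a ring of four atoms, and the transition state is central in both members. For the charges, bond orders are Wiberg bond orders in the IAO basis and charges are IAO charges, at B3LYP-D3(BJ)/def2-SVP on the data set's geometries. The varied group stands on C5. On that atom, the charge on C5 at the transition state of the hydrogen member, -0.25 e, is more negative than that at the transition state of the amino member, 0.00 e. On these charges, the forecast that the amino group would enrich C5 does not hold. At the other terminus, the charge on C7 at the transition state of the amino member, 0.25 e, is more negative than that at the transition state of the hydrogen member, 0.28 e. On the product side the calculation finds that the reaction energy in electronic energy at B3LYP-D3/TZVP in the gas phase (between the molecules of the two sides, each as the data set optimised it on its own) for the amino member, 29.4 kcal/mol, is higher than that for the hydrogen member, 20.9 kcal/mol.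

That leaves the new bond itself, C7-C5. In the optimised saddle-point structures, C7-C5 at the transition state of the amino member, 2.16 Å, is longer than that bond at the transition state of the hydrogen member, 2.09 Å. Does that distance go along with the barrier in this pair?

In this pair the lower barrier in electronic energy at B3LYP-D3/TZVP in the gas phase goes with the shorter C7-C5 distance at the transition state.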